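`c1ccc(O[C:1]([CH:8]=[C:7]=[O:6])=[O:4])cc1.C[CH:10]=[O:3]>>C[C@@H:10]1[O:4][C:1](Oc2ccccc2)=[CH:8][C:7](=[O:6])[O:3]1`

`FC(F)(F)[C:1]([CH:8]=[C:7]=[O:6])=[O:4].C[CH:10]=[O:3]>>C[C@@H:10]1[O:4][C:1](C(F)(F)F)=[CH:8][C:7](=[O:6])[O:3]1`

The two reactions shown share their class: either one, taken from left to right as drawn, is a [4+2] cycloaddition of an alpha-oxoketene with a carbonyl compound to a 1,3-dioxin-4-one.

Both the phenoxy member and the trifluoromethyl member have the same aldehyde on the left-hand side, with its carbonyl carbon C10 double-bonded to O3 and bearing a methyl group and a hydrogen. The other molecule on that side, in either member, carries the alpha-oxoketene chain: O6 double-bonded to C7, C7 double-bonded to C8, C8 bearing a hydrogen and single-bonded to C1, and C1 double-bonded to O4. Each right-hand side is a single molecule built on a six-membered ring of four carbon and two oxygen atoms. Two bonds are new there in both members: O4-C10 and C7-O3. Of the bonds on the left-hand side, none is gone outright. O4-C1, C8-C7 and C10-O3 each drops to a single bond, and C1-C8 rises to a double bond. The ring thus runs from C10 through O4, C1, C8, C7 and O3 back to C10. The one group changed is the substituent on C1: a phenoxy group, bound through its oxygen, in the phenoxy member, and a trifluoromethyl group, bound through its carbon, in the trifluoromethyl member. On the left-hand side this group is bound to C1 of the chain, an atom whose bonds change. On the right-hand side the group is bound to the same atom, now a ring member between O4 and C8.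

Lower means further towards the negative; at 1.0 kcal/mol or less apart, two reaction energies are too close to call; right-hand side less left-hand side, taken between the separate, relaxed molecules of the two sides: that is either member's reaction energy; what is compared throughout is the electronic reaction energy in the gas phase; reactants and products keep the structures optimised at B3LYP-D3(BJ)/def2-SVP, at whichever level their energy is computed.

The phenoxy member has a reaction energy of -22.0 kcal/mol at B3LYP-D3(BJ)/def2-SVP, the trifluoromethyl member one of -33.4 kcal/mol; the trifluoromethyl member's reaction energy is the lower of the two, by 11.4 kcal/mol.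

Taken at B3LYP-D3(BJ)/def2-TZVP, the reaction energy is -15.1 kcal/mol in the phenoxy member's case and -26.2 kcal/mol in the trifluoromethyl member's; the trifluoromethyl member's reaction energy is the lower of the two, by 11.1 kcal/mol.

Subtracting the phenoxy member's reaction energy from the trifluoromethyl member's gives the energy of a formal exchange: the trifluoromethyl member's reaction forwards, the phenoxy member's backwards.

The phenoxy member's reaction energy shifts by +6.9 kcal/mol between B3LYP-D3(BJ)/def2-SVP and B3LYP-D3(BJ)/def2-TZVP; the trifluoromethyl member's shifts by +7.2 kcal/mol; with its sign, the difference is -11.4 kcal/mol before and -11.1 kcal/mol after the change, 0.3 kcal/mol apart.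

The count for this class covers 824 pairs built from 468 reactions: by size, reaction energies shift by 7.5 kcal/mol in the median and differences change by 0.5 kcal/mol; eight in ten differences change by no more than 1.0 kcal/mol; 551 pairs can be ranked at B3LYP-D3(BJ)/def2-SVP, and at B3LYP-D3(BJ)/def2-TZVP the ranking is unchanged in 502, reversed in none and lost, as too close, in 49; this pair is part of that count.

If the pair is a new one of this class, the difference at B3LYP-D3(BJ)/def2-SVP serves as the estimate at B3LYP-D3(BJ)/def2-TZVP, to within 1.0 kcal/mol eight times out of ten; the ranking is kept in 502 of 551 ranked pairs; single reaction energies are shifted at least twice as much, 7.5 kcal/mol against 0.5 kcal/mol in the median; agreement between the two settings is counted; the accuracy of either level is a separate matter.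

Held against that rule, this pair's difference changes by 0.3 kcal/mol, within the rule's 1.0 kcal/mol; and the trifluoromethyl member keeps the lower reaction energy from B3LYP-D3(BJ)/def2-SVP to B3LYP-D3(BJ)/def2-TZVP.

How often such an estimate holds was counted on some computed cases of the class; for further cases it may hold less often.

B3LYP-D3(BJ)/def2-TZVP puts the reaction energies too high: on the same geometries ωB97M-V/def2-TZVP gives -21.1 kcal/mol for the phenoxy member and -32.3 kcal/mol for the trifluoromethyl member.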